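Start with the groups you can read off this drawing: `C/C(C(F)F)=[C:6]1/[CH2:9][C:1](=O)[O:2]1>>CC(C(F)F)=[C:6]=[CH2:9].O=[C:1]=[O:2]`. The step drawn here, read from left to right, is a loss of carbon dioxide from a 4-alkylidene beta-lactone to an allene. What does the reactant, `C/C(=[C:6]1/[CH2:9][C:1](=O)[O:2]1)C(F)F`, carry around its ring? The ring has four members: C6, C9, C1 and O2. C6 bears an exocyclic double bond to a carbon that carries a methyl group and a difluoromethyl group. Next to it stands C9, a methylene carbon with two hydrogens and no other substituent. C1 is the carbonyl carbon of the ring, with its oxygen outside the ring. O2 is the ring oxygen, bonded to two carbons, C1 and C6. Which bonds change? Two bonds break: C9-C1 and O2-C6. C9-C6 rises to a double bond, and C1-O2 rises to a double bond. What is new in the products? C6 now bears two double bonds, one of them to the methylene end C9, in the allene `C=C=C(C)C(F)F`. C1 now bears two double bonds to oxygen, in carbon dioxide, `O=C=O`. One molecule has become two, and neither of them has a ring.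

Measured from the reactant at its lowest located minimum, the two barriers share one level, B3LYP-D3(BJ)/def2-SVP, which also gave geometries and harmonic frequencies; the gas counts as ideal, 1 atm, 298.15 K; in this class one molecule passes through the saddle point. To reach a free energy of activation the electronic barrier is corrected for zero-point energy, for thermal enthalpy and, through minus the temperature times its change, for entropy. In electronic energy the barrier is 49.6 kcal/mol, in free energy 45.7 kcal/mol: this step's correction comes to -3.9 kcal/mol. One molecule keeps its translation and nearly all its rotation: the entropy term alone comes to -1.5 kcal/mol. 60 steps of the class are counted: their median correction is -3.9 kcal/mol, and four of five run from -4.5 kcal/mol to -3.1 kcal/mol; this step's correction lies inside that range. With 3.9 kcal/mol taken off, the electronic barrier met the barrier in free energy within 0.8 kcal/mol in at least four of five counted steps; the same serves for a further step of the class. On this step the rule predicts 45.7 kcal/mol, the calculation finds 45.7 kcal/mol, 0.0 kcal/mol away, inside the margin.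

How often such an estimate holds was counted on some computed cases of the class; for further cases it may hold less often.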